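How do I follow this ylide and this alkyne along their reaction, from the drawing to the barrier?

Good question, and the drawing already tells you a lot, so let us begin with it: `C/[N+:9]([CH2-:3])=[CH:1]\[C:2](C)=O.c1cc(C[C:8]#[CH:7])co1>>C[N:9]1[CH2:3][C:8](Cc2ccoc2)=[CH:7][C@@H:1]1[C:2](C)=O`. Take the ylide atom by atom. N9 carries the formal positive charge and a methyl group, and it is bonded to two carbons. One of them is C3, a methylene end with the formal negative charge. The other is C1, joined to N9 by a double bond; C1 bears one hydrogen and an acetyl group, whose carbonyl carbon is C2. Now turn to the alkyne. C7 is its terminal carbon and bears a hydrogen. Its neighbour C8 bears a methylene group, and that group leads on to a furan ring.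

The step drawn here, read from left to right, is a 1,3-dipolar cycloaddition of an azomethine ylide to an alkyne.

Two bonds form, C1-C7 and C3-C8. C7-C8 is drawn as a triple bond on the left and as a double bond on the right, and C1-N9 goes from a double bond to a single bond. The new ring in the drawing has five members, one of them a nitrogen.

Before we walk along the path, we need two conventions. By bond order is meant the Wiberg bond order in the IAO basis, by charge the IAO charge. What follows is electronic energy at B3LYP-D3(BJ)/def2-SVP in the gas phase, with each barrier counted from the complex of the two partners, wherever nothing else is named.

Keep your eye on the pairs C1-C7 and C3-C8. In the calculation, 1% into the stretch of the path in which the bonds change, the electronic energy at B3LYP-D3(BJ)/def2-SVP in the gas phase stands at 3.9 kcal/mol above the complex of the two partners; C1-C7 is 2.74 Å long (bond order 0.06), C3-C8 is 2.72 Å long (0.06).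

Where does the transition state lie? The transition state comes at 30% of the stretch of the path in which the bonds change.

How high is the barrier? The calculation arrives at a barrier that comes to 8.3 kcal/mol in electronic energy above the complex of the two partners at B3LYP-D3(BJ)/def2-SVP in the gas phase. Beside it stands a barrier that comes to 10.0 kcal/mol in electronic energy above the complex of the two partners at ωB97M-V/def2-TZVP//B3LYP-D3(BJ)/def2-SVP in the gas phase.

How far have the two forming bonds come at the transition state? The two forming bonds have made 24% of their change in bond order at the transition state, on average: by that measure (under 40% early, over 60% late) it is early; where it lies on the way, in per cent of the stretch, is another measure. The path runs in one stage.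

The transition state is s-cis: the oxygen of the non-reacting carbonyl group on C1 stands on the same side of its bond to C1 as the double bond C1-N9.

Now return to C1-C7 and C3-C8 and read them at the top of the climb. There, 30% into the stretch of the path in which the bonds change, the electronic energy at B3LYP-D3(BJ)/def2-SVP in the gas phase stands at 8.3 kcal/mol above the complex of the two partners; C1-C7 is 2.47 Å long (bond order 0.22), C3-C8 is 2.29 Å long (0.28).

The point at 30% of that stretch is not the path's end: its energy stands 71.3 kcal/mol above the minimum at the product end of the path. The calculation closes with a reaction energy of -63.0 kcal/mol in electronic energy between the minima at the two ends of the path at B3LYP-D3(BJ)/def2-SVP in the gas phase.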